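`C[C:8](=[O:1])/[CH:2]=[CH:6]\[O:5][CH:3]=O>>C/[C:8]([O:1][CH:3]=O)=[CH:2]/[CH:6]=[O:5]`

`C[C:8](=[O:1])/[CH:2]=[CH:6]\[O:5][C:3](=O)C(F)(F)F>>C/[C:8]([O:1][C:3](=O)C(F)(F)F)=[CH:2]/[CH:6]=[O:5]`

Read from left to right, both reactions drawn here are of one class: each is a 1,5-shift of an acyl group between the two oxygens of an enol ester of a 1,3-dicarbonyl compound.

One change between the two structures, and it sits on C3: the hydrogen member has a hydrogen atom there, the trifluoromethyl member a trifluoromethyl group. Each reactant starts as a methyl ketone: C8 is the carbonyl carbon, O1 its oxygen, and a methyl group hangs on C8. C8 is joined to C2, C2 is double-bonded to C6, and C6 carries O5, the enol oxygen. O5 is bonded to C3, the carbonyl carbon of the acyl group. That makes the hydrogen member a formate ester of the enol and the trifluoromethyl member a trifluoroacetate ester.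

Bond changes, the same in both: O1-C3 forms and O5-C3 breaks. The acyl group ends up on O1. Along the chain, C8-C2 rises to a double bond, C6-O5 rises to a double bond, O1-C8 drops to a single bond and C2-C6 drops to a single bond. Note for later: C3 gains one bond and loses one, and the changed group is attached directly to this reacting atom. Each product is again an enol ester, now with the ester oxygen O1 on C8, and C6 is an aldehyde carbon with O5 as its oxygen.

The level B3LYP-D3(BJ)/def2-SVP and the gas phase apply to every barrier here; the geometries come from B3LYP-D3(BJ)/def2-SVP for both kinds of energy, the harmonic frequencies from the same level; the two barriers have the same kind of zero: the reactant at its lowest located minimum; no lower barrier is named where the two lie within 1.0 kcal/mol; 298.15 K and 1 atm, ideal gas, are the conditions of the free energies.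

In electronic energy, the hydrogen member has a barrier of 14.5 kcal/mol and the trifluoromethyl member one of 11.1 kcal/mol; between the two lies a gap of 3.4 kcal/mol, the trifluoromethyl member being the lower.

The hydrogen member's barrier stands at 15.0 kcal/mol and the trifluoromethyl member's at 12.2 kcal/mol in free energy, a gap of 2.8 kcal/mol with the trifluoromethyl member as the lower.

With the change of the kind of energy the hydrogen member's barrier moves by +0.5 kcal/mol and the trifluoromethyl member's by +1.1 kcal/mol; the gap, the trifluoromethyl member's barrier less the hydrogen member's, goes from -3.4 kcal/mol to -2.8 kcal/mol: a move of 0.6 kcal/mol.

Among 311 counted pairs that 235 reactions of the class form, by size, the median move is 0.6 kcal/mol for a barrier and 0.4 kcal/mol for a gap, and eight gaps of ten move by 0.7 kcal/mol or less; of the 175 pairs whose gap is called in electronic energy, the order in free energy is the same in 148, the reverse in none and too close to call in 27; this pair is among those counted.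

With a further pair of the class in view, the estimate of the gap in free energy is the gap in electronic energy, to within 0.7 kcal/mol in eight cases of ten; the barriers themselves move somewhat further: 0.6 kcal/mol in the median against 0.4 kcal/mol, less than twice as far; the 0.7 kcal/mol comes from the spread of the gaps' moves and says nothing of the error of the harmonic treatment.

The gap of this pair moves by 0.6 kcal/mol, which lies within the 0.7 kcal/mol that covers eight cases of ten; the order of the two holds, with the trifluoromethyl member the lower in electronic energy as in free energy.

How often such an estimate holds was counted on some computed cases of the class; for further cases it may hold less often.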